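Student: Which bonds change when the substrate meets the cyclopentadiene, and how high is the barrier?

Tutor: Let us begin with the drawing: `CCOC(=O)/[CH:5]=[CH:3]\C#C[C@H]1O[C@@H](n2cnc3c(N)ncnc32)[C@H](O)[C@@H]1O.C1[CH:7]=[CH:2][CH:9]=[CH:6]1>>CCOC(=O)[C@H:5]1[C@@H:3](C#C[C@H]2O[C@@H](n3cnc4c(N)ncnc43)[C@H](O)[C@@H]2O)[C@@H:7]2C[C@H:6]1[CH:9]=[CH:2]2`. On the alkene of the substrate, C5 carries the ester group and C3 carries the alkyne, whose far end bears the rest of the molecule. In the cyclopentadiene, C7 and C6 are the two ends of the diene, and C2 and C9 lie between them. Two new bonds form, C3-C7 and C5-C6. C5-C3 drops to a single bond, as do C7-C2 and C9-C6, while C2-C9 turns into a double bond.

Read left to right, the step is a Diels-Alder reaction.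

What would one expect from these groups? The forecaster was shown the structures, the changing bonds, the method and the questions, but no number. The forecaster reasoned that the ester group would lower the acceptor orbital of the alkene and place the largest coefficient on C3. It reasoned that bonding at C3-C7 should run ahead of C5-C6 because C5 would keep its conjugation with the carbonyl. The forecaster thought the alkynyl group on C3 would pull the other way to a mild degree. It judged that the alkene would be activated at both ends but unequally. The forecaster expected C3-C7 to be the shorter forming bond at the saddle point and C5-C6 the clearly longer one. For the barrier, the forecaster reasoned from an unactivated alkene with this diene. It assumed that the ester group and the alkynyl group would take a share off that reference. The cis arrangement of the two groups should cost a small penalty. A neural network potential named OrbMol v2 gave the energies and geometries. The potential was trained to match ωB97M-V with def2-TZVPD. Geometries and energies both carry a correction from a small network trained on similar steps at the potential's target DFT level.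

Now look at the transition state itself. The calculation gives C3-C7 at 2.21 Å and C5-C6 at 2.16 Å at the saddle point. The guess of 2.14 Å for C3-C7 lay 0.07 Å too short. The forecast of 2.38 Å for C5-C6 turned out 0.22 Å too long.

The charges and the Wiberg bond orders are from GFN2-xTB. The two new bonds show a C3-C7 bond order of 0.32 at the saddle point and a C5-C6 bond order of 0.34. The drawn double bond of the substrate shows a C5-C3 bond order of 1.41. Around the diene, the computed structure has a C7-C2 bond order of 1.46, a C2-C9 bond order of 1.41 and a C9-C6 bond order of 1.45.

Which way does charge move between the partners? The cyclopentadiene has given up electron density at the saddle point, and the substrate has taken up electron density at the transition state.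

Now the energy.

Counting starts at the separate molecules, in gas-phase electronic energy.

The climb comes out as a 10.3 kcal/mol barrier. On that height, the blind forecast of 12.0 kcal/mol for the barrier ended up 1.7 kcal/mol too high. The path started from one starting conformer.

And the step as a whole? The calculation places it at a -31.3 kcal/mol reaction energy between the separated, relaxed molecules of both sides. The carbonyl group on the alkene lies under the diene (endo), and the other approach is not told here.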